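Start with what the forecaster could see, and what it could not. It saw the two drawn molecules, the bonds that change, and the question put to it. It saw no energy, no length and no bond order from any calculation. You are in the same position for the next few minutes, so look at the drawing with me. Partner A is `[CH2:6]=[CH:3]/[CH:5]=[CH:1]/C#N`, which bears C1, C3, C5 and C6, and partner B is `[CH2:9]=[CH:7]C(=O)OC`, which bears C7 and C9. The whole step is `N#C/[CH:1]=[CH:5]/[CH:3]=[CH2:6].COC(=O)[CH:7]=[CH2:9]>>COC(=O)[C@@H:7]1[C@H:1](C#N)[CH:5]=[CH:3][CH2:6][CH2:9]1`. C6-C9 forms and C1-C7 forms, so a ring of six carbons closes in the product. C1 carries the cyano group and C7 carries the ester group. C6 and C9 are plain methylene ends.

How did the forecaster get to a barrier? The forecaster reasoned that both molecules carry a group that pulls electrons away. It thought that such a pair would be poorly matched, and it expected that the barrier would therefore stand above that of a well-matched pair.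

What about the two new bonds? The forecaster reasoned that C1 and C7 both bear a substituent. It expected the bond between them to be the longer and less developed of the two. The bond between the two methylene ends should, in the forecaster's view, be the shorter and more advanced one.

And the place of the saddle point along the way? The forecaster assumed a reaction that releases next to no energy, and it expected a transition state standing midway between the two sides.

Now to the calculation, and geometry comes before energy. The reacting atoms form a ring of six atoms at the saddle point, endo, with partner A s-cis. The optimised structure has a C6-C9 distance of 2.04 Å at the transition state. The forecast of 2.15 Å for C6-C9 came out 0.11 Å too long, which counts as a hit. On the substituted side you find a C1-C7 distance of 2.51 Å. For this second length, the forecast of 2.45 Å for C1-C7 came out 0.06 Å too short, which counts as a hit.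

How far have the bonds come? One convention before the answer: bond orders are Wiberg bond orders in the IAO basis and charges are IAO charges, at B3LYP-D3(BJ)/def2-SVP. With that settled, C6-C9 has covered 47% of the way to its product bond order at the transition state, and C1-C7 has covered 25% of the way to its product bond order. You can also ask for the mean of the two: on average the two forming bonds stand at 36% of their change in bond order. On the position of the saddle point, the blind forecast that the transition state would be central does not hold: the saddle point is early.

That leaves the energies, and you need to know how they are counted: unless something else is named, an energy here is an electronic energy at ωB97M-V/def2-TZVP on geometries from B3LYP-D3(BJ)/def2-SVP in the gas phase, and a barrier is counted from the separated molecules. Which way does the reaction go overall? The computed balance is a reaction energy in electronic energy between the separate, relaxed molecules of the two sides at ωB97M-V/def2-TZVP//B3LYP-D3(BJ)/def2-SVP in the gas phase that comes to -43.8 kcal/mol. At this level the reaction releases far more energy than the forecaster assumed. What does it cost to bend the two molecules into shape? Here the 19.0 kcal/mol of electronic energy to distort partner A, the 9.8 kcal/mol of electronic energy to distort partner B and the electronic interaction energy of -19.8 kcal/mol between them add up to the barrier of 9.0 kcal/mol in electronic energy above the separated molecules at B3LYP-D3(BJ)/def2-SVP in the gas phase. How high is the climb at the reference level? The saddle point stands at a barrier in electronic energy above the separated molecules at ωB97M-V/def2-TZVP//B3LYP-D3(BJ)/def2-SVP in the gas phase that comes to 16.5 kcal/mol. The blind forecast of 24.5 kcal/mol for the barrier in electronic energy above the separated molecules at ωB97M-V/def2-TZVP//B3LYP-D3(BJ)/def2-SVP in the gas phase came out 8.0 kcal/mol too high.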